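In `C1C[N+:5]([O-:9])=[CH:4]C1.COC[C:6]#[N:8]>>COC[C:6]1=[N:8][C@H:4]2CCC[N:5]2[O:9]1`, the bonds to be made are C4-N8 and O9-C6. As drawn, from left to right, this step is a 1,3-dipolar cycloaddition of a nitrone to a cyano group. The nitrone is a five-membered ring of N5, C4 and three methylene carbons; N5 bears a formal positive charge, the oxygen O9 bears a formal negative charge, and C4, which carries one hydrogen, is doubly bonded to N5. Its partner is methoxyacetonitrile, in which C6 is triply bonded to N8 and joined on its other side to a methylene carbon that bears the methoxy group. C4-N5 drops to a single bond, and N8-C6 drops to a double bond. The new five-membered ring of the product consists of C6, N8, C4, N5 and O9, and it is fused to the ring of the nitrone through C4-N5. In the product, C4 is a stereocentre drawn with a defined configuration, bonded to hydrogen, N5, N8 and a methylene carbon. The product carries no formal charges. All barriers rest on electronic energies from B3LYP-D3(BJ)/def2-SVP; the geometries are those optimised in the gas phase, and a solvent model enters by single-point energies on them; as its zero a barrier has the separated molecules. This step's barrier stands at 6.5 kcal/mol in the gas phase and at 11.8 kcal/mol in a conductor-like polarizable continuum model of acetonitrile; that makes a shift of +5.3 kcal/mol. Among the steps counted for the class, 56 in all, the same change of medium shifts the barrier by +4.1 kcal/mol in the median, and by +1.6 kcal/mol to +6.2 kcal/mol in eight of ten; this step, itself counted, lies within that span. If a further step of this class is in question, the barrier in the gas phase plus 4.1 kcal/mol serves as the estimate of the one in the conductor-like model of acetonitrile, the margin being 2.5 kcal/mol, the span's greatest distance from the median; the margin takes up the spread of the shift: how near a continuum model comes to a real solvent is another matter; at 2.5 kcal/mol the margin is over half of the median's 4.1 kcal/mol: the rule says which way the barrier shifts rather than how far. Taking this step as the case, 6.5 kcal/mol plus 4.1 kcal/mol is 10.6 kcal/mol; in the conductor-like model of acetonitrile the calculation finds 11.8 kcal/mol; the two lie 1.2 kcal/mol apart, inside the margin; had nothing been added, 5.3 kcal/mol would lie between the two.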